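What has to happen to the bonds in `COC(OC)[C:2](=[CH2:1])[CH-:8][N+:4]#[C:9]C>>COC(OC)[C:2]1=[CH:8][N:4]=[C:9](C)[CH2:1]1`, and what barrier does the step have? One bond has to be made, C9-C1; every other change is a change of bond order between atoms that stay bonded. As drawn, from left to right, this step is a 1,5-electrocyclisation of a C-vinyl nitrile ylide.

Read the reactant along its chain. C1 is a terminal methylene carbon, doubly bonded to C2. C2 carries a substituent, a carbon with one hydrogen and two methoxy groups, and it is singly bonded to C8. C8 bears one hydrogen and the formal negative charge. C8 is bonded to N4, which holds the formal positive charge and is triply bonded to C9. C9 carries a methyl group. The five labelled atoms therefore run C1, C2, C8, N4, C9 as an open chain, with C1 and C9 at its two ends.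

Those two ends are the atoms that meet, and C9-C1 is the new bond. C9-N4 drops to a double bond, C2-C1 drops to a single bond, and C8-C2 rises to a double bond. C8-N4 is drawn as a single bond on both sides. What is new in the product is a neutral five-membered ring, closed by C9-C1, in which C1 is a methylene group bonded to both C2 and C9. C9 keeps its methyl group, C2 its carbon with the two methoxy groups, and C8 its hydrogen.

Both barriers are electronic energies in the gas phase, counted from the reactant at its lowest located minimum, on geometries from B3LYP-D3(BJ)/def2-SVP. This step's barrier is 13.1 kcal/mol at B3LYP-D3(BJ)/def2-SVP and 10.1 kcal/mol at ωB97M-V/def2-TZVP: it moves by -3.0 kcal/mol. The class's own record, 39 steps computed alike: a median move of -2.7 kcal/mol, eight of ten from -3.3 kcal/mol to -2.3 kcal/mol: this step lies inside that span. The barrier at B3LYP-D3(BJ)/def2-SVP with the class's median added came within 0.6 kcal/mol of the barrier at ωB97M-V/def2-TZVP in eight of ten or more of these steps: allow for as much on a next step of the class. This step's own sum, 10.4 kcal/mol, misses its barrier at ωB97M-V/def2-TZVP by 0.3 kcal/mol: within the allowance; taken as it is, the barrier at B3LYP-D3(BJ)/def2-SVP misses that at ωB97M-V/def2-TZVP by 3.0 kcal/mol; this step is one of the 39 steps counted.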